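`COc1ccccc1[CH2:6][CH2:3][O:1][C:2](SC)=[S:4]`

Notes to self on this step. C6 is a benzylic carbon: it bears H6 and the ring with its ortho methoxy group, and its neighbour is the methylene carbon C3. C3 bears O1, and O1 links to C2, which carries the methylthio group and the thiocarbonyl sulfur S4. So H6 and S4 sit at the two ends of one chain of atoms.

The step as drawn: `COc1ccccc1[CH2:6][CH2:3][O:1][C:2](SC)=[S:4]>>COc1ccccc1[CH:6]=[CH2:3].CS[C:2](=[O:1])[SH:4]`.

As drawn, from left to right, this step is a Chugaev elimination.

Reading the drawing, S4 picks up H6 from C6. H6-S4 forms, while H6-C6 and C3-O1 break. C6-C3 rises to a double bond, O1-C2 rises to a double bond, and C2-S4 drops to a single bond. At the transition state the reacting atoms form a ring of six atoms.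

The forecaster pictured one unimolecular cyclic rearrangement with nothing ionic in it. The forecaster expected the benzylic hydrogen and the new conjugation with the ring to lower the barrier against a plain alkyl case. The forecaster thought the methoxy group should add to this by easing partial positive character at C6, but that premise is mistaken: in such an elimination the positive character normally builds at C3, the carbon that loses the oxygen. The forecaster argued that swapping the thiocarbonyl for a carbonyl was a strong driving force. Conjugation in the alkene product would add a bit to that. The thiol form of the second product should take some of it back. The forecaster concluded that the step should run downhill in electronic energy.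

Now the climb. Unless the sentence names something else, read every energy as electronic energy at ωB97M-V/def2-TZVP on geometries from B3LYP-D3(BJ)/def2-SVP in the gas phase and every barrier as measured from the reactant at its lowest located minimum. The calculation gives a 45.1 kcal/mol barrier at ωB97M-V/def2-TZVP//B3LYP-D3(BJ)/def2-SVP in the gas phase, in electronic energy, above the reactant at its lowest located minimum. The blind forecast of 31.0 kcal/mol for the barrier in electronic energy above the reactant at its lowest located minimum at ωB97M-V/def2-TZVP//B3LYP-D3(BJ)/def2-SVP in the gas phase proved 14.1 kcal/mol too low.

Where does the count start? The path begins in a minimum of its own, and that start gives a 43.2 kcal/mol barrier at ωB97M-V/def2-TZVP//B3LYP-D3(BJ)/def2-SVP in the gas phase, in electronic energy, above the minimum at the reactant end of the path.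

Next, what the choice of level does to the number. With the saddle point and the minima on both sides kept as optimised at B3LYP-D3(BJ)/def2-SVP, the barrier in electronic energy above the reactant at its lowest located minimum in the gas phase comes to 40.2 kcal/mol at B3LYP-D3(BJ)/def2-SVP, 38.0 kcal/mol at B3LYP-D3(BJ)/def2-TZVP, 48.4 kcal/mol at M06-2X/6-31G(d), 43.5 kcal/mol at ωB97X-D/def2-TZVP and 45.1 kcal/mol at ωB97M-V/def2-TZVP. Staying with the same functional, from B3LYP-D3(BJ)/def2-SVP to B3LYP-D3(BJ)/def2-TZVP//B3LYP-D3(BJ)/def2-SVP the barrier, counted from the reactant at its lowest located minimum, falls by 2.2 kcal/mol; both barriers are in electronic energy in the gas phase. With a different functional, from B3LYP-D3(BJ)/def2-SVP to M06-2X/6-31G(d)//B3LYP-D3(BJ)/def2-SVP the barrier, counted from the reactant at its lowest located minimum, rises by 8.2 kcal/mol; both barriers are in electronic energy in the gas phase. For the remaining comparison, from B3LYP-D3(BJ)/def2-SVP to ωB97X-D/def2-TZVP//B3LYP-D3(BJ)/def2-SVP the barrier, counted from the reactant at its lowest located minimum, rises by 3.3 kcal/mol; both barriers are in electronic energy in the gas phase.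

Last, where the step leads. The path ends at a reaction energy of 4.9 kcal/mol at ωB97M-V/def2-TZVP//B3LYP-D3(BJ)/def2-SVP in the gas phase, in electronic energy, between the minima at the two ends of the path. The geometry's own level gives a reaction energy of 3.3 kcal/mol at B3LYP-D3(BJ)/def2-SVP in the gas phase, in electronic energy, between the minima at the two ends of the path. The separated products come to a reaction energy of 13.3 kcal/mol at ωB97M-V/def2-TZVP//B3LYP-D3(BJ)/def2-SVP in the gas phase, in electronic energy, between the separate, relaxed molecules of the two sides. The blind forecast of -4.0 kcal/mol for the reaction energy in electronic energy between the separate, relaxed molecules of the two sides at ωB97M-V/def2-TZVP//B3LYP-D3(BJ)/def2-SVP in the gas phase proved 17.3 kcal/mol too low.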